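`Cl[c:2]1o[cH:5][cH:9][cH:6]1.C1CC1[CH:8]=[O:4]`

The chlorine sits on C2 of `Cl[c:2]1[cH:6][cH:9][cH:5]o1`, the ring oxygen joins C2 to C5, and C5 carries a hydrogen. The other two ring carbons are C6, next to C2, and C9, next to C5. In `[O:4]=[CH:8]C1CC1` the carbonyl carbon C8 bears the cyclopropyl group and a hydrogen and is double-bonded to O4. The two ends of this carbonyl group can reach C2 and C5 in two ways, and at the transition state the reacting atoms form a ring of six atoms. On the meta paths C5-C8 and C2-O4 form, as in `Cl[c:2]1o[cH:5][cH:9][cH:6]1.C1CC1[CH:8]=[O:4]>>Cl[C@@:2]12O[C@@H:5]([CH:9]=[CH:6]1)[C@@H:8](C1CC1)[O:4]2`. On the ortho paths C2-C8 and C5-O4 form, as in `Cl[c:2]1o[cH:5][cH:9][cH:6]1.C1CC1[CH:8]=[O:4]>>Cl[C@:2]12O[C@H:5]([CH:9]=[CH:6]1)[O:4][C@H:8]2C1CC1`. Each pairing goes by two names, endo and exo, which gives four paths. On each of them C8-O4 drops to a single bond, C6-C9 rises to a double bond, and C2-C6 and C5-C9 drop to single bonds.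

The forecaster reasoned that C5 would carry the largest share of nucleophilic character. The carbonyl carbon C8 would be the electrophilic end, and C5-C8 should form most readily, with O4 closing onto C2. The forecaster reasoned that the chlorine and the ring oxygen would soothe a partial positive charge at C2. The ortho pairing should cost energy at both of its new bonds. The forecaster reasoned that the cyclopropyl group would press against the ring hydrogens on the endo paths, so exo should lie below endo within each pairing. The split between the pairings was expected to be larger than the split between endo and exo. The forecaster expected that the barriers would rise from the exo meta path through the endo meta path and the exo ortho path to the endo ortho path.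

Barriers are counted from the separated molecules; unless something else is named they are given in electronic energy, in the gas phase, at ωB97M-V/def2-TZVP//B3LYP-D3(BJ)/def2-SVP. The order of the four barriers: the blind forecast that the barriers would rise in the order the exo meta path, the endo meta path, the exo ortho path and the endo ortho path does not hold: in rising order of the barrier in electronic energy above the separated molecules at ωB97M-V/def2-TZVP//B3LYP-D3(BJ)/def2-SVP in the gas phase: the endo ortho path, 26.8 kcal/mol, and the endo meta path, 26.9 kcal/mol, and the exo meta path, 27.0 kcal/mol, about the same; the exo ortho path, 28.1 kcal/mol.

Between the two endo paths, the barrier in electronic energy above the separated molecules at ωB97M-V/def2-TZVP//B3LYP-D3(BJ)/def2-SVP in the gas phase of the endo meta path and that of the endo ortho path lie 0.1 kcal/mol apart, which counts as about the same. The endo ortho path and the endo meta path lie too close to name a winner. Between the two ortho paths, the barrier in electronic energy above the separated molecules at ωB97M-V/def2-TZVP//B3LYP-D3(BJ)/def2-SVP in the gas phase of the endo ortho path lies 1.3 kcal/mol below that of the exo ortho path. Across the two pairings, the barrier in electronic energy above the separated molecules at ωB97M-V/def2-TZVP//B3LYP-D3(BJ)/def2-SVP in the gas phase of the endo ortho path and that of the exo meta path lie 0.2 kcal/mol apart, which counts as about the same. The series as a whole spans a range of 1.3 kcal/mol between the lowest and the highest value of the barrier in electronic energy above the separated molecules at ωB97M-V/def2-TZVP//B3LYP-D3(BJ)/def2-SVP in the gas phase in the series. Each path ends at its own product, `Cl[C@]12C=C[C@H](O1)[C@@H](C1CC1)O2` on the endo meta path. For the two sides of each reaction, in rising order of the reaction energy in electronic energy between the separate, relaxed molecules of the two sides at ωB97M-V/def2-TZVP//B3LYP-D3(BJ)/def2-SVP in the gas phase: the exo meta path, 1.6 kcal/mol, and the endo ortho path, 1.8 kcal/mol, and the exo ortho path, 1.9 kcal/mol, and the endo meta path, 2.5 kcal/mol, about the same.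

The transition states themselves come next. By bond order is meant the Wiberg bond order in the IAO basis, by charge the IAO charge, at B3LYP-D3(BJ)/def2-SVP. The transition state is central in all four paths. The two forming bonds have made 50% of their change in bond order on average at the transition state of the endo meta path, while the two forming bonds have made 51% of their change in bond order on average at the transition state of the endo ortho path. Likewise, the two forming bonds have made 51% of their change in bond order on average at the transition state of the exo ortho path, while the two forming bonds have made 51% of their change in bond order on average at the transition state of the exo meta path. For the balance between the two forming bonds, in rising order of the synchronicity at the transition state: the endo meta path, 0.75, and the exo meta path, 0.75, about the same; the endo ortho path, 0.85, and the exo ortho path, 0.86, about the same. The meta paths form C5-C8 and C2-O4. At the transition state of the endo meta path, C2-O4 is less advanced than C5-C8, and at the transition state of the exo meta path, C2-O4 is less advanced than C5-C8.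

The charges on the two furan termini are the next question. The calculation places 0.03 e on C5 at the transition state of the endo meta path and 0.27 e on C2. Its exo partner shows 0.03 e on C5 at the transition state of the exo meta path and 0.27 e on C2. The ortho pairing has 0.13 e on C2 at the transition state of the endo ortho path and 0.18 e on C5, and its exo path has 0.13 e on C2 at the transition state of the exo ortho path and 0.18 e on C5. The carbonyl atoms carry 0.14 e on C8 at the transition state of the endo meta path and -0.49 e on O4. On the ortho side they carry 0.14 e on C8 at the transition state of the endo ortho path and -0.47 e on O4.

Each path also has a second barrier, from the method of its geometry. The endo meta path comes to a 26.1 kcal/mol barrier in electronic energy above the separated molecules at B3LYP-D3(BJ)/def2-SVP in the gas phase on the endo meta path. Beside it stands a 26.7 kcal/mol barrier in electronic energy above the separated molecules at B3LYP-D3(BJ)/def2-SVP in the gas phase on the exo ortho path. The calculation also gives a 25.5 kcal/mol barrier in electronic energy above the separated molecules at B3LYP-D3(BJ)/def2-SVP in the gas phase on the endo ortho path. The fourth member has a 26.3 kcal/mol barrier in electronic energy above the separated molecules at B3LYP-D3(BJ)/def2-SVP in the gas phase on the exo meta path.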